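Student: How close can somebody come to the barrier and the saddle-point geometry of this fragmentation from the drawn structures alone?

The forecaster could see the reactant `C=[C:6]([CH:1]=O)[C:2](=O)[C:3](=C)C`, the two products `C=[C:3](C)[CH:1]=O` and `C=[C:6]=[C:2]=O`, and the list of bonds that change. It saw no number of the calculation. What the drawing shows is this. In the reactant the formyl carbon C1 is bonded to C6, C6 to the ketone carbon C2, and C2 to C3, which carries a methyl group and a methylene group. In the products C1 is bonded to C3, and C6 and C2 remain joined in the second molecule. So C3-C1 forms, while C2-C3 breaks and C6-C1 breaks. The reacting atoms form a ring of four atoms at the transition state.

From this the forecaster reasoned that a four-centre exchange between such carbons would be electronically unfavourable, and it expected a very high barrier. It thought that the formyl group should migrate comparatively well, because its carbonyl group could accept density from the attacking carbon. The forecaster argued that C2 could take on ketene character as C3 departs, and it expected this to ease the step somewhat. The forecaster judged the products to lie well above the reactant, so it expected a late transition state. C2-C3 should then be largely broken, in the forecaster's view, since the ketene-like fragment would form readily. The forecaster pictured C1 bridging C6 and C3, with the new bond expected to be partly formed. It reasoned that the small ring would keep both distances from becoming very long.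

The RGD1 data set gives the saddle point and the energies: electronic energies at B3LYP-D3/TZVP in the gas phase, each side as the set optimised it, each molecule on its own. Ours, on the set's geometries, are the bond orders (Wiberg, IAO basis) and the IAO charges, at B3LYP-D3(BJ)/def2-SVP. The set assigned the saddle point to this reaction with a trained classifier, and it reports no path followed from it at a DFT level.

Take the geometry of the ring to begin with. For the new bond, the optimised saddle point has C3-C1 at 1.77 Å at the transition state. The forecast of 1.90 Å for C3-C1 is 0.13 Å longer than the calculated value and counts as a hit. The bond from the ketone carbon comes next, and the computed structure shows C2-C3 at 2.17 Å. On that distance, the forecast of 2.20 Å for C2-C3 is 0.03 Å longer than the calculated value and counts as a hit. The third bond of the list appears with C6-C1 at 1.53 Å, and its Wiberg value is a C6-C1 bond order of 0.89.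

Now ask how far each bond has come in bond order. Here C3-C1 has made 60% of its change in bond order, and C2-C3 has made 73% of its change in bond order. For the bond that ties the formyl carbon to its old partner, C6-C1 has made 14% of its change in bond order. C3-C1 is further along than C6-C1 at the transition state, and at the transition state, C2-C3 is further along than C6-C1. The bond between C2 and C6 has a C2-C6 bond order of 1.16 at the transition state. The spread among the bonds is expressed as a synchronicity of 0.64 at the transition state. On average the three forming and breaking bonds stand at 49% of their change in bond order at the transition state. Regarding the position of the saddle point between the two sides, the blind forecast that the transition state would be late does not hold: the transition state is central.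

The energies remain. Between reactant and products the data set has a 37.2 kcal/mol reaction energy. For the back reaction there is a reverse barrier above the separate products that comes to 37.4 kcal/mol. In the forward direction the calculation finds a 74.6 kcal/mol barrier above the reactant. The blind forecast of 95.0 kcal/mol for the barrier lies 20.4 kcal/mol over the calculated value.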